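Which groups sit on the reacting atoms of `COc1ccc([C:4]#[N+:8][O-:9])cc1.O=C[C:6](Cl)=[CH2:3]>>COc1ccc([C:4]2=[N:8][O:9][C@@:6](Cl)(C=O)[CH2:3]2)cc1`? C4 carries the methoxyphenyl ring and is joined by a triple bond to N8, which bears a positive formal charge and holds O9 with a negative one. C6 carries a chlorine and an aldehyde group and is joined by a double bond to C3, a methylene end.

The step drawn here, read from left to right, is a 1,3-dipolar cycloaddition of a nitrile oxide to an alkene.

Which bonds must change? Two bonds form: C4-C3 forms and O9-C6 forms, so a five-membered ring closes. C3-C6 drops to a single bond, and C4-N8 drops from a triple to a double bond.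

How high should the climb be? The forecaster reasoned that the aldehyde group and the chlorine should make the alkene strongly electron poor. The methoxyphenyl nitrile oxide was expected to be a fairly electron-rich dipole. That pairing should narrow the frontier orbital gap and lower the barrier. In the s-cis path the conjugated carbonyl should stabilize charge developing at C6, while the substituents on C6 should push the barrier back up somewhat.

And what should the whole step release? The forecaster reasoned that trading two pi bonds for two sigma bonds and a ring should release energy. It reasoned that the lost conjugation of the aldehyde and the new quaternary carbon should give some of that back.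

Now the calculation. Unless something else is named, barriers are counted from the separated molecules and given in electronic energy, in the gas phase, at ωB97M-V/def2-TZVP//B3LYP-D3(BJ)/def2-SVP. The step faces a barrier of 10.3 kcal/mol at ωB97M-V/def2-TZVP//B3LYP-D3(BJ)/def2-SVP in the gas phase, in electronic energy, above the separated molecules. The blind forecast of 10.5 kcal/mol for the barrier in electronic energy above the separated molecules at ωB97M-V/def2-TZVP//B3LYP-D3(BJ)/def2-SVP in the gas phase came out 0.2 kcal/mol too high, which counts as a hit.

What happens to that barrier as the kind of energy changes? Zero-point energy is the vibrational energy that a molecule keeps even in its lowest state. With that term the saddle point stands at a barrier of 11.1 kcal/mol at ωB97M-V/def2-TZVP//B3LYP-D3(BJ)/def2-SVP in the gas phase, in electronic energy with zero-point energy, above the separated molecules. Enthalpy comes next, with a barrier of 10.8 kcal/mol at ωB97M-V/def2-TZVP//B3LYP-D3(BJ)/def2-SVP in the gas phase, in enthalpy, above the separated molecules. The harmonic free energy brings a barrier of 23.7 kcal/mol at ωB97M-V/def2-TZVP//B3LYP-D3(BJ)/def2-SVP in the gas phase, in free energy (harmonic, 1 atm), above the separated molecules. The treatment of the low modes brings a barrier of 24.7 kcal/mol at ωB97M-V/def2-TZVP//B3LYP-D3(BJ)/def2-SVP in the gas phase, in free energy (low modes after Grimme, 1 atm), above the separated molecules. A change of standard state leads to a barrier of 21.8 kcal/mol at ωB97M-V/def2-TZVP//B3LYP-D3(BJ)/def2-SVP in the gas phase, in free energy (harmonic, 1 M), above the separated molecules. With the low modes treated in the same way, the climb is a barrier of 22.8 kcal/mol at ωB97M-V/def2-TZVP//B3LYP-D3(BJ)/def2-SVP in the gas phase, in free energy (low modes after Grimme, 1 M), above the separated molecules.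

From where is the count taken? The separated molecules have been the zero so far. At the reactant end of the path the two partners form a complex, a minimum of its own. That zero gives a barrier of 15.3 kcal/mol at ωB97M-V/def2-TZVP//B3LYP-D3(BJ)/def2-SVP in the gas phase, in electronic energy, above the complex of the two partners. It also gives a barrier of 18.8 kcal/mol at ωB97M-V/def2-TZVP//B3LYP-D3(BJ)/def2-SVP in the gas phase, in free energy (harmonic, 1 M), above the complex of the two partners.

Where does the step lead? The step has a reaction energy of -51.0 kcal/mol at ωB97M-V/def2-TZVP//B3LYP-D3(BJ)/def2-SVP in the gas phase, in electronic energy, between the separate, relaxed molecules of the two sides. The blind forecast of -44.0 kcal/mol for the reaction energy in electronic energy between the separate, relaxed molecules of the two sides at ωB97M-V/def2-TZVP//B3LYP-D3(BJ)/def2-SVP in the gas phase came out 7.0 kcal/mol too high. The path has a reaction energy of -46.1 kcal/mol at ωB97M-V/def2-TZVP//B3LYP-D3(BJ)/def2-SVP in the gas phase, in electronic energy, between the minima at the two ends of the path. The geometry level shows a reaction energy of -37.4 kcal/mol at B3LYP-D3(BJ)/def2-SVP in the gas phase, in electronic energy, between the minima at the two ends of the path.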